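`COC(=O)CC(C)(C)[C:5]#[CH:3].C[S:8][OH:7]`

Notes to self on this one, groups before anything else. C5 of the alkyne is bonded to a carbon bearing two methyl groups, and C3, the terminal alkyne carbon, bears one hydrogen. In the other molecule, S8 bears a methyl group and O7, and O7 bears H7. The step as drawn: `COC(=O)CC(C)(C)[C:5]#[CH:3].C[S:8][OH:7]>>COC(=O)CC(C)(C)/[CH:5]=[CH:3]/[S@@:8](C)=[O:7]`. As drawn, from left to right, this step is a syn addition of a sulfenic acid to an alkyne over five centres, giving the vinyl sulfoxide.

The alkyne side is a methyl ester: a methylene group links the ester group to the carbon with the two methyl groups, and the triple bond ends the chain. The partner is a small sulfenic acid whose one carbon substituent is that methyl group on S8. The product side is a single molecule. C5 bears the former H7 and the chain, while C3 bears S8 and its own hydrogen. C5-H7 and C3-S8 are the new bonds. O7-H7 is gone: H7 passes from O7 to C5. C5-C3 is drawn triple in the alkyne and double in the product. The sulfur-oxygen bond is drawn single in the acid and double in the product, where O7 bears no hydrogen. As drawn, the chain on C5 and S8 on C3 stand trans across the double bond, and S8 is a stereocentre with a defined configuration.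

Both levels are run on one set of geometries, from B3LYP-D3(BJ)/def2-SVP; the energies are electronic, in the gas phase; by reaction energy is meant the difference between the separate, relaxed molecules of the two sides. From M06-2X/def2-TZVP to ωB97M-V/def2-TZVP this step's reaction energy goes from -28.1 kcal/mol to -31.2 kcal/mol: the reaction energy shifts by -3.1 kcal/mol. Over 289 counted steps of this class, the same change of level shifts the reaction energy by -2.9 kcal/mol in the median, by -3.4 kcal/mol to -2.6 kcal/mol in eight of ten; this step is among those counted and lies inside that span. Given a further step of the class, the estimate of the reaction energy at ωB97M-V/def2-TZVP is the value at M06-2X/def2-TZVP less 2.9 kcal/mol; 0.5 kcal/mol is the margin, as far as that span reaches from the median; what the margin covers is the shift's spread among the counted steps, not the error of either level. This step by the rule: -28.1 kcal/mol less 2.9 kcal/mol comes to -31.0 kcal/mol; the value computed at ωB97M-V/def2-TZVP is -31.2 kcal/mol, a gap of 0.2 kcal/mol, inside the margin.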